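The reactant side holds one molecule: an acetate ester whose alkoxy carbon bears two methyl groups and, next to them, a secondary alcohol carbon with its hydroxyl group and a methyl group.

`CC(C)(O[C:8](C)=[O:1])[CH:4]([OH:2])[CH3:3]>>CC(C)(O[C:8](C)([OH:1])[CH3:3])[CH:4]=[O:2]`

As drawn, C8-C3 forms and O1-H2 forms, while C3-C4 breaks and O2-H2 breaks. The product side shows an aldehyde and a hemiketal carbon within one molecule. The reacting atoms form a ring of six atoms at the transition state.

The Wiberg bond orders (IAO basis, at B3LYP-D3(BJ)/def2-SVP) of the bonds that change, each at the reactant end of the path, at the transition state and at the product end: C8-C3 0.00, 0.40, 0.98; O1-H2 0.08, 0.56, 0.79; C3-C4 1.00, 0.42, 0.00; O2-H2 0.79, 0.30, 0.08; C4-O2 0.99, 1.48, 1.89; C8-O1 1.71, 1.29, 1.00.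

O2-H2 is the hydroxyl bond of the alcohol, and C8-C3 joins the migrating methyl carbon to the ester carbonyl carbon; among the bonds that form or break the one furthest along at the transition state is O2-H2, which breaks, at 69% of its change in bond order; the one least far along is C8-C3, which forms, at 40%.

The synchronicity at the transition state is 0.89: it is counted only over the bonds that form or break (C8-C3, O1-H2, C3-C4 and O2-H2), not over those that only change their order, and 1 would mean that all of them have gone through the same share of their change in bond order.

Again reactant end, transition state, product end of the path: the named atoms' IAO charges, at B3LYP-D3(BJ)/def2-SVP, in e: C3 -0.40, -0.56, -0.41; C4 0.10, 0.19, 0.26; O2 -0.56, -0.47, -0.36; H2 0.33, 0.33, 0.33; O1 -0.46, -0.46, -0.55; C8 0.53, 0.50, 0.41.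

C3 is the methyl carbon that sits on the alcohol carbon C4 in the reactant and on the former carbonyl carbon C8 in the product. In the calculation, at the transition state C3 is more negative than at the reactant end of the path, by 0.16 e, and than at the product end, by 0.15 e.

Taken together, the named atoms bear more charge, whatever its sign, at the transition state than at either end of the path.

The Wiberg orders of an atom's own changing bonds, summed at the reactant end of the path, then at the transition state, then at the product end: C3 (C8-C3 and C3-C4): 1.00, 0.82, 0.98, with its lowest value at the transition state.

Lowest at the transition state, by 0.10 or more against both ends, in 95, neither lowest nor highest by that much in 5, highest in 0: that is how the sum of the orders of an atom's changing bonds stands in every 100 named atoms, in the steps computed for this set as this one was, that have two or more such bonds and are more negative at the transition state than at either end of the path; C3 is among the 95 with the lowest sum at the transition state.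

For the transfer of the methyl group and of the hydroxyl hydrogen H2 in the same step, the calculation gives a barrier of 80.2 kcal/mol in electronic energy above the minimum at the reactant end of the path at ωB97M-V/def2-TZVP//B3LYP-D3(BJ)/def2-SVP in the gas phase.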